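The question is how high the barrier of the step below is, and what that word stands for when one saddle point can be quoted as several numbers.

The step is `C/[N:3]=[CH:7]/[N-:4][N+:6]#[C:5]C1CCCC1>>C[n:3]1[cH:7][n:4][n:6][c:5]1C1CCCC1`. On the left, N3 carries a methyl group and is double-bonded to C7. C7 carries one hydrogen and is joined to N4, which bears a formal negative charge. N4 is joined to N6, which bears a formal positive charge, and N6 is triple-bonded to C5, which carries the cyclopentyl group. The two atoms that must meet, C5 and N3, are thus the ones bearing the cyclopentyl and the methyl group. The new bond is C5-N3. In the drawing on the right, N4-C7 rises to a double bond, C5-N6 drops to a double bond and C7-N3 drops to a single bond. The new ring on the right has five atoms, and the formal charges are gone.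

The step drawn here, read from left to right, is a ring closure of an N-imidoyl nitrile imine to a 4H-1,2,4-triazole.

How high is the barrier to this closure? Which kind of energy is being quoted, and from where is it counted? As a convention for what comes, the level is ωB97M-V/def2-TZVP//B3LYP-D3(BJ)/def2-SVP in the gas phase, the energies are given in electronic energy and a barrier is counted from the reactant at its lowest located minimum, unless something else is named. For the closure, the calculation finds a barrier that comes to 4.1 kcal/mol in electronic energy above the reactant at its lowest located minimum at ωB97M-V/def2-TZVP//B3LYP-D3(BJ)/def2-SVP in the gas phase.

Zero-point energy is the vibrational energy that a molecule keeps even at absolute zero. With that term included, the step has a barrier that comes to 3.6 kcal/mol in electronic energy with zero-point energy above the reactant at its lowest located minimum at ωB97M-V/def2-TZVP//B3LYP-D3(BJ)/def2-SVP in the gas phase. As for the shift, at B3LYP-D3(BJ)/def2-SVP in the gas phase, electronic energy with zero-point energy in place of electronic energy moves the barrier, counted from the reactant at its lowest located minimum, by 0.5 kcal/mol: the two values count as about the same.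

Enthalpy is the next kind of energy, and here the step shows a barrier that comes to 3.0 kcal/mol in enthalpy above the reactant at its lowest located minimum at ωB97M-V/def2-TZVP//B3LYP-D3(BJ)/def2-SVP in the gas phase.

What does free energy make of it? The closure then has a barrier that comes to 5.2 kcal/mol in free energy (harmonic, 1 atm) above the reactant at its lowest located minimum at ωB97M-V/def2-TZVP//B3LYP-D3(BJ)/def2-SVP in the gas phase. Measured at the other level, at B3LYP-D3(BJ)/def2-SVP in the gas phase, free energy (harmonic, 1 atm) in place of electronic energy raises the barrier, counted from the reactant at its lowest located minimum, by 1.1 kcal/mol.

And the treatment of the low modes? Here the step has a barrier that comes to 4.5 kcal/mol in free energy (low modes after Grimme, 1 atm) above the reactant at its lowest located minimum at ωB97M-V/def2-TZVP//B3LYP-D3(BJ)/def2-SVP in the gas phase. For this treatment, at B3LYP-D3(BJ)/def2-SVP in the gas phase, free energy (low modes after Grimme, 1 atm) in place of electronic energy moves the barrier, counted from the reactant at its lowest located minimum, by 0.4 kcal/mol: the two values count as about the same.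

The standard state is the last choice. One option leaves the closure with a barrier that comes to 5.2 kcal/mol in free energy (harmonic, 1 M) above the reactant at its lowest located minimum at ωB97M-V/def2-TZVP//B3LYP-D3(BJ)/def2-SVP in the gas phase. Beside it stands a barrier that comes to 4.5 kcal/mol in free energy (low modes after Grimme, 1 M) above the reactant at its lowest located minimum at ωB97M-V/def2-TZVP//B3LYP-D3(BJ)/def2-SVP in the gas phase.

From where is the count taken? One molecule reacts here, and the end of the path is a starting point of its own. Taken from there, the closure has a barrier that comes to 4.1 kcal/mol in electronic energy above the minimum at the reactant end of the path at ωB97M-V/def2-TZVP//B3LYP-D3(BJ)/def2-SVP in the gas phase.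

Where does the step lead? The closure has a -56.1 kcal/mol reaction energy in electronic energy between the minima at the two ends of the path at ωB97M-V/def2-TZVP//B3LYP-D3(BJ)/def2-SVP in the gas phase. The calculation also gives a -48.4 kcal/mol reaction energy in electronic energy between the minima at the two ends of the path at B3LYP-D3(BJ)/def2-SVP in the gas phase.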